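The propyl member: `C[CH2:5][CH2:3][Se@:4](C)=[O:6]>>C[CH:5]=[CH2:3].C[Se:4][OH:6]`

The 2-cyanoethyl member: `C[Se@:4](=[O:6])[CH2:3][CH2:5]C#N>>C[Se:4][OH:6].N#C[CH:5]=[CH2:3]`

One class holds both reactions shown: taken from left to right as drawn, either one is a selenoxide syn elimination.

One group is swapped: the methyl group of the propyl member is a cyano group in the 2-cyanoethyl member. The left-hand side of each reaction is one molecule, a selenoxide, with O6 doubly bonded to Se4, Se4 bonded to C3, C3 bonded to C5, and H5 on C5. The right-hand side is two molecules. One is an alkene: propene for the propyl member, acrylonitrile for the 2-cyanoethyl member. The other is the same for both, with O6 singly bonded to Se4 and the former H5 on O6. New on the right: the H5-O6 bond, and C5-C3 rises to a double bond. Gone: H5-C5 and C3-Se4. The swapped group sits directly on C5 on both sides, an atom whose bonds change: on the left C5 also holds H5, and on the right it is an alkene carbon.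

Neither kind of energy has structures of its own: structures and harmonic frequencies are those of B3LYP-D3(BJ)/def2-SVP; only the kind of energy changes; level and medium stay B3LYP-D3(BJ)/def2-SVP and the gas phase; for both members the reaction energy is taken between the separate, relaxed molecules of the two sides, right-hand side less left-hand side; which member has the lower, that is the more negative, reaction energy is said only for differences above 1.0 kcal/mol; the conditions behind a free energy are an ideal gas at 1 atm for each molecule, and 298.15 K; where one molecule becomes two, vibration is traded for the free motion of a further molecule, and the entropy so gained puts the reaction energy in free energy below the electronic one.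

The propyl member has a reaction energy of 1.2 kcal/mol in electronic energy, the 2-cyanoethyl member one of 2.5 kcal/mol; the difference comes to 1.3 kcal/mol, and the lower value belongs to the propyl member.

The reaction energies in free energy are -13.0 kcal/mol (the propyl member) and -11.8 kcal/mol (the 2-cyanoethyl member): the propyl member is lower in reaction energy by 1.2 kcal/mol.

Run the 2-cyanoethyl member's reaction forwards and the propyl member's backwards, on paper: the energy of that exchange is the 2-cyanoethyl member's reaction energy less the propyl member's.

The step from electronic energy to free energy changes the reaction energy of the propyl member by -14.2 kcal/mol and that of the 2-cyanoethyl member by -14.3 kcal/mol; the difference reads +1.3 kcal/mol in electronic energy and +1.2 kcal/mol in free energy and so changes by 0.1 kcal/mol.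

In this class, where 67 pairs of 71 reactions are counted, the median sizes are 15.4 kcal/mol for the shift of a reaction energy and 0.7 kcal/mol for the change of a difference; in eight pairs out of ten the change stays at 1.5 kcal/mol or less; for the 49 pairs that can be ranked in electronic energy, the ranking in free energy is the same in 42, reversed in 1 and too close to call in 6; this pair was itself counted for the class.

Given a further pair from this class, estimate the difference in free energy by the one in electronic energy; eight times out of ten the two lie within 1.5 kcal/mol; the lower member stays the lower in 42 of 49 pairs that can be ranked; one reaction energy alone shifts by 15.4 kcal/mol in the median, at least double the 0.7 kcal/mol of a difference; agreement between the two settings is counted; the accuracy of the harmonic treatment is a separate matter.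

Carried over unchanged, this pair's difference would be off by 0.1 kcal/mol, within the 1.5 kcal/mol allowed; and the propyl member keeps the lower reaction energy from electronic energy to free energy.

How often such an estimate holds was counted on some computed cases of the class; for further cases it may hold less often.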